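Which bonds have to be made and broken in `CC(C)[C:8]#[N+:6][CH2-:2].c1coc([C:5]#[N:9])n1>>CC(C)[C:8]1=[N:6][CH2:2][N:9]=[C:5]1c1ncco1`? C8-C5 and C2-N9 are new in the product, and the drawing has no bond that breaks outright. C5-N9 and N6-C8 are each a triple bond on the left and a double bond on the right. The step drawn here, read from left to right, is a 1,3-dipolar cycloaddition of a nitrile ylide to a cyano group.

Which groups sit on the reacting atoms? Partner A is `[CH2-:2][N+:6]#[C:8]C(C)C`, which bears C2, N6 and C8, and partner B is `[N:9]#[C:5]c1ncco1`, which bears C5 and N9. An isopropyl group stands on C8, while C2 is a bare methylene end. Partner B carries a five-membered ring with one oxygen and one nitrogen in it. That ring is bonded to C5 through its carbon between the two heteroatoms. The product holds a second five-membered ring. Its atoms are C2, N6, C8, C5 and N9.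

How far apart are the reacting atoms at the transition state? The optimised saddle point has 2.27 Å for C8-C5 and 2.63 Å for C2-N9 at the transition state. The finished ring has a C8-C5 distance of 1.50 Å at the product end of the path and a C2-N9 distance of 1.45 Å.

How far have the bonds come on the way there? Bond orders are Wiberg bond orders in the IAO basis and charges are IAO charges, at B3LYP-D3(BJ)/def2-SVP. The forming bonds show C8-C5 with a bond order of 0.24 at the transition state and C2-N9 with a bond order of 0.15. The bonds already present show C5-N9 with a bond order of 2.58 and C2-N6 with a bond order of 1.57. On average the two forming bonds stand at 19% of their change in bond order. The transition state is early.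

What is the motion across the saddle point? The calculation finds a single imaginary frequency of 159i cm-1. Of the stretching of the two forming bonds in the imaginary mode, C8-C5 makes up 45%.

Which partner gives electrons? Partner A has given up 0.22 e of charge at the transition state, and partner B has taken up 0.22 e of charge at the transition state. Within partner B, N9 carries -0.20 e on N9 at the reactant end of the path and -0.28 e on N9 at the transition state.

What does it cost to bend each partner into shape? From here on energies enter, and unless something else is named, barriers are counted from the separated molecules and given in electronic energy, in the gas phase, at ωB97M-V/def2-TZVP//B3LYP-D3(BJ)/def2-SVP. The electronic distortion energy of partner B at B3LYP-D3(BJ)/def2-SVP in the gas phase, 8.2 kcal/mol, is larger than that of partner A, 6.4 kcal/mol. Set against this stands an electronic interaction energy of -17.4 kcal/mol between the two distorted partners at the transition state at B3LYP-D3(BJ)/def2-SVP in the gas phase.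

How high is the climb? The computed saddle point comes out with a barrier of 0.4 kcal/mol at ωB97M-V/def2-TZVP//B3LYP-D3(BJ)/def2-SVP in the gas phase, in electronic energy, above the separated molecules. The second figure for the same saddle point is a barrier of 6.8 kcal/mol at ωB97M-V/def2-TZVP//B3LYP-D3(BJ)/def2-SVP in the gas phase, in electronic energy, above the complex of the two partners.

Where does the step end? It ends with a reaction energy of -73.6 kcal/mol at ωB97M-V/def2-TZVP//B3LYP-D3(BJ)/def2-SVP in the gas phase, in electronic energy, between the separate, relaxed molecules of the two sides.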